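`Fc1ccc([C:7]2=[C:9](F)[C:4](=[O:8])[C:3](=[O:5])[O:6]2)cc1`

One group differs between my two reactions, and it stands on C7: 4-fluorophenyl in one member, tert-butoxy in the other. I write the first as drawn: `Fc1ccc([C:7]2=[C:9](F)[C:4](=[O:8])[C:3](=[O:5])[O:6]2)cc1>>[O+:5]#[C-:3].Fc1ccc([C:7](=[O:6])[C:9](F)=[C:4]=[O:8])cc1`. Then the second: `CC(C)(C)O[C:7]1=[C:9](F)[C:4](=[O:8])[C:3](=[O:5])[O:6]1>>CC(C)(C)O[C:7]([C:9](F)=[C:4]=[O:8])=[O:6].[C-:3]#[O+:5]`. Each reactant is a five-membered ring. Two bonds break, O6-C3 and C3-C4. C3 departs with O5 as carbon monoxide, and an open chain stays behind. In that chain O6-C7 rises to a double bond, C9-C7 drops to a single bond and C4-C9 rises to a double bond, while in the carbon monoxide C3-O5 rises to a triple bond. C7 keeps all its neighbours, so the varied group sits on no atom that gains or loses a bond partner. It sits next to O6, and O6 loses C3.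

That leaves me with open questions. How high is each barrier? What do the two transition states look like? I settle the terms now: what follows is electronic energy at ωB97M-V/def2-TZVP on geometries from B3LYP-D3(BJ)/def2-SVP in the gas phase wherever nothing else is named, with each barrier counted from the reactant at its lowest located minimum. In the calculation, from the 4-fluorophenyl member to the tert-butoxy member the barrier in electronic energy above the reactant at its lowest located minimum at ωB97M-V/def2-TZVP//B3LYP-D3(BJ)/def2-SVP in the gas phase goes down by 12.7 kcal/mol, from 33.2 kcal/mol to 20.5 kcal/mol.

Now I go to the transition states, and for those I fix one more convention: by bond order is meant the Wiberg bond order in the IAO basis, by charge the IAO charge, at B3LYP-D3(BJ)/def2-SVP. O6 is bonded to C7, the carrier of the group, so I take its breaking bond now. How does O6-C3 stand against C3-C4? For one member the calculation is clear: O6-C3 is further along than C3-C4 at the transition state of the tert-butoxy member.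

How far have the two breaking bonds come? I find that the mean share of their change in bond order that the two breaking bonds have made at the transition state of the 4-fluorophenyl member, 79%, is larger than that at the transition state of the tert-butoxy member, 72%. On the place along the path, the transition state is late in both members. How evenly do the two bonds change? Here the synchronicity at the transition state of the tert-butoxy member, 0.85, is smaller than that at the transition state of the 4-fluorophenyl member, 0.92.

Next I look at the atoms of those bonds. At O6, the charge on O6 at the transition state of the tert-butoxy member, -0.47 e, is more negative than that at the transition state of the 4-fluorophenyl member, -0.43 e. At C3, the atom on its way out, the charge on C3 at the transition state of the tert-butoxy member, 0.28 e, is more positive than that at the transition state of the 4-fluorophenyl member, 0.23 e.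

Where does each step end? Once carbon monoxide and the chain are apart, the reaction energy in electronic energy between the separate, relaxed molecules of the two sides at ωB97M-V/def2-TZVP//B3LYP-D3(BJ)/def2-SVP in the gas phase for the 4-fluorophenyl member, 23.2 kcal/mol, is higher than that for the tert-butoxy member, 9.0 kcal/mol.

One atom remains, C4, the other partner of C3. There, the charge on C4 at the transition state of the tert-butoxy member, 0.38 e, is more negative than that at the transition state of the 4-fluorophenyl member, 0.42 e.

Does the charge on C4 at the transition state go along with the barrier here?

In this pair the lower barrier in electronic energy above the reactant at its lowest located minimum at ωB97M-V/def2-TZVP//B3LYP-D3(BJ)/def2-SVP in the gas phase goes with the less positive charge on C4 at the transition state.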